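`C/[CH:2]=[CH:9]/[CH:8]=[CH:6]/Cl.N#C[C:3]#[CH:5]>>C[C@@H:2]1[CH:9]=[CH:8][C@H:6](Cl)[CH:5]=[C:3]1C#N`

`CO/[CH:6]=[CH:8]/[CH:9]=[CH:2]/C.N#C[C:3]#[CH:5]>>CO[C@@H:6]1[CH:8]=[CH:9][C@H:2](C)[C:3](C#N)=[CH:5]1`

Taken from left to right as drawn, the one reaction is a Diels-Alder reaction with an alkyne as the dienophile and so is the other.

The chloro member has a chlorine atom on C6 where the methoxy member has a methoxy group, and this is the single change between the two structures. The left-hand side of each reaction holds two molecules. One is an open-chain diene with double bonds C2-C9 and C8-C6, linked through C9-C8, and a methyl group on C2. The other is an alkyne with the triple bond C3-C5 and a cyano group on C3. The right-hand side of each reaction holds one molecule, a ring of six carbon atoms running C2, C3, C5, C6, C8, C9. In both members, C2-C3 and C6-C5 are the two new bonds of the right-hand side. C2-C9 drops to a single bond, and C8-C6 drops to a single bond. C9-C8 rises to a double bond. C3-C5, triple on the left-hand side, is a double bond on the right-hand side. No pair of atoms bonded on the left-hand side stands unbonded on the right-hand side. The changed group stands on C6 on both sides, directly on an atom whose bonds change: on the left-hand side C6 is the end carbon of the diene, double-bonded to C8, and on the right-hand side it is a ring carbon singly bonded to C8 and C5.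

Two reaction energies within 1.0 kcal/mol of each other are too close to call; otherwise the more negative one is named as the lower; for both members the reaction energy is taken between the separate, relaxed molecules of the two sides, right-hand side less left-hand side; the four numbers rest on the structures optimised at B3LYP-D3(BJ)/def2-SVP, on which the harmonic frequencies are computed at the same level; the four reaction energies are computed at B3LYP-D3(BJ)/def2-SVP for the gas phase; in the free energies the temperature is 298.15 K and each molecule is an ideal gas at 1 atm; where two molecules become one, the free motion of two is traded for vibration in one, and the entropy so lost puts the reaction energy in free energy above the electronic one. In electronic energy, -65.0 kcal/mol is computed as the reaction energy of the chloro member, -59.1 kcal/mol as that of the methoxy member: the chloro member is lower in reaction energy by 5.9 kcal/mol. In free energy the reaction energy of the chloro member is -47.8 kcal/mol and that of the methoxy member -42.4 kcal/mol; the two differ by 5.4 kcal/mol, with the chloro member the lower. The difference, the methoxy member's reaction energy less the chloro member's, is what a formal exchange would cost or give: the methoxy member's reaction forwards together with the chloro member's backwards. Between electronic energy and free energy the shifts in reaction energy are +17.2 kcal/mol for the chloro member, +16.7 kcal/mol for the methoxy member; the difference between the two changes by 0.5 kcal/mol, from +5.9 kcal/mol to +5.4 kcal/mol. From 89 reactions of this class 67 pairs were formed and counted: 0.4 kcal/mol is the median size of a difference's change, 16.5 kcal/mol that of a reaction energy's shift; in eight pairs out of ten the change is 0.6 kcal/mol or less; for the 53 pairs that can be ranked in electronic energy, the ranking in free energy is the same in 51, reversed in none and too close to call in 2; this pair is part of that count. If the pair is a new one of this class, carry the difference in electronic energy over unchanged; eight times out of ten the difference in free energy lies within 0.6 kcal/mol of that; in 51 of the 53 ranked pairs the lower member stays the same; for a single reaction energy the median shift is 16.5 kcal/mol, two times the difference's 0.4 kcal/mol or more; the 0.6 kcal/mol reflects how the differences scatter, not how accurate the harmonic treatment is. The rule, applied to this pair, misses by 0.5 kcal/mol, within the 0.6 kcal/mol allowed; and the chloro member keeps the lower reaction energy from electronic energy to free energy.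

How often such an estimate holds was counted on some computed cases of the class; for further cases it may hold less often.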